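What sits at the reacting atoms of `N#C[C:1]1=[C:9](C#N)[C@H:10]2[CH2:11][CH2:6][C@@H:3]1[CH:5]=[C:2]2Cl>>N#C[c:1]1[c:9](C#N)[cH:10][c:2](Cl)[cH:5][cH:3]1.[CH2:11]=[CH2:6]`? C10 and C3 each carry one hydrogen, and C11 and C6 are methylene ends. Next to C10 stand C9, with a cyano group, and C2, with the chlorine. Next to C3 stand C1, with the second cyano group, and C5, with a hydrogen.

As drawn, from left to right, this step is a retro-Diels-Alder loss of an alkene from a bicyclooctadiene to an arene.

What are the molecules on the two sides? On the left stands a single molecule, in which three bridges link C10 and C3: C9 and C1 joined by a double bond, C2 and C5 joined by a double bond, and C11 and C6 joined by a single bond. On the right stand two molecules. One is a benzene ring with cyano groups on the neighbouring atoms C9 and C1 and the chlorine on C2, with C10 between C2 and C9. The other is ethene, made up of C11 and C6.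

Which bonds are gone, and which are new? Two bonds break: C10-C11 and C3-C6. No pair of atoms that stood apart on the left is bonded on the right. C6-C11 rises to a double bond. In the six-membered ring of C1, C9, C10, C2, C5 and C3, the bonds C10-C9, C10-C2, C1-C3 and C3-C5 gain double-bond character, and the drawn double bonds C9-C1 and C5-C2 become ring bonds of the arene.

Each reaction energy is taken between the separate, relaxed molecules of the two sides; the geometries come from B3LYP-D3(BJ)/def2-SVP and stay the same at both levels; the energies are electronic, in the gas phase.

This step's reaction energy reads 4.3 kcal/mol at B3LYP-D3(BJ)/def2-SVP and -1.7 kcal/mol at B3LYP-D3(BJ)/def2-TZVP, a shift of -6.0 kcal/mol; the reaction energy's sign turns between the two levels.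

In this class, with 149 steps counted, the shift has its median at -6.1 kcal/mol; -6.6 kcal/mol to -5.8 kcal/mol holds eight of ten; this step, one of those counted, lies inside that span.

With a further step of this class in hand, the estimate of the reaction energy at B3LYP-D3(BJ)/def2-TZVP is the value at B3LYP-D3(BJ)/def2-SVP less 6.1 kcal/mol, usually to within 0.5 kcal/mol, that span's farthest reach from its median; that margin is on the change of level alone.

Applied to this step, the rule turns 4.3 kcal/mol into -1.8 kcal/mol (less 6.1 kcal/mol), where B3LYP-D3(BJ)/def2-TZVP gives -1.7 kcal/mol, a gap of 0.1 kcal/mol, inside the margin.

How often such an estimate holds was counted on some computed cases of the class; for further cases it may hold less often.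

On the same geometries the more reliable ωB97M-V/def2-TZVP gives this step a reaction energy of +6.8 kcal/mol. In electronic energy the step is therefore uphill, not downhill.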